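In `Fc1ccccc1[C:7]#[N+:1][O-:5].COC[C:2]#[CH:3]>>COC[c:2]1[o:5][n:1][c:7](-c2ccccc2F)[cH:3]1` the bonds to be made are C7-C3 and O5-C2, and the two triple bonds of the reactants become bonds of the product's ring. The step drawn here, read from left to right, is a 1,3-dipolar cycloaddition of a nitrile oxide to an alkyne. The nitrile oxide `[O-:5][N+:1]#[C:7]c1ccccc1F` is a chain of three heavy atoms: C7 is triple-bonded to N1, N1 carries the formal positive charge, and O5, singly bonded to N1, carries the formal negative charge. C7 also bears a benzene ring, with a fluorine on the ring carbon ortho to the one attached to C7. The alkyne `[CH:3]#[C:2]COC` is terminal: C3 carries a hydrogen, and C2 carries a methoxymethyl group, a methylene linked through an ether oxygen to a methyl. Each end of the three-atom chain takes one alkyne carbon, C7 the hydrogen-bearing C3 and O5 the substituted C2. The formal charges on N1 and O5 have no counterpart in the product. The product `COC[c:2]1[cH:3][c:7](-c2ccccc2F)[n:1][o:5]1` is an isoxazole, a five-membered ring in which O5 stands next to N1 and C3 lies between the two substituted ring carbons, C7 and C2. Every structure stays as optimised in the gas phase; a solvent model changes the energy alone; the zero of every barrier is the separated molecules; the barriers told here are electronic energies, all at B3LYP-D3(BJ)/def2-SVP. For this step the calculation gives a barrier of 9.1 kcal/mol in the gas phase and of 10.1 kcal/mol in a conductor-like polarizable continuum model of toluene, and the shift is +1.0 kcal/mol. With 285 steps of this class counted, this change of medium moves the barrier by +1.1 kcal/mol in the median; +0.6 kcal/mol to +1.6 kcal/mol covers eight of ten steps; this step is one of the counted; it lies within that span. Where a further step of this class comes in, the estimate of the barrier in the conductor-like model of toluene is the value in the gas phase plus 1.1 kcal/mol; the margin that goes with the estimate is 0.5 kcal/mol, the span's greatest distance from the median; no error of a continuum model is in that margin, only the spread of the shift. For the step at hand, 9.1 kcal/mol plus 1.1 kcal/mol gives 10.2 kcal/mol; computed in the conductor-like model of toluene, the barrier is 10.1 kcal/mol; the two lie 0.1 kcal/mol apart, inside the margin; the barrier in the gas phase, left as it is, lies 1.0 kcal/mol from the value computed in the conductor-like model of toluene.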